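In `C=CC[N+:4](=[CH2:6])[O-:9].COC[C:1]#[CH:7]>>C=CC[N:4]1[CH2:6][CH:7]=[C:1](COC)[O:9]1`, the bonds that have to be made are C6-C7 and O9-C1. As drawn, from left to right, this step is a 1,3-dipolar cycloaddition of a nitrone to an alkyne. The nitrone `C=CC[N+:4](=[CH2:6])[O-:9]` brings three reacting atoms: C6 is a methylene end, double-bonded to N4; N4 carries the formal plus charge and an allyl group; O9, on N4, carries the formal minus charge. The alkyne `[CH:7]#[C:1]COC` brings two reacting atoms, C7 and C1, joined by a triple bond. C7 carries one hydrogen, and C1 carries a methoxymethyl group. In the drawing, C6-N4 drops to a single bond, and the triple bond C7-C1 becomes a double bond. The product `C=CC[N:4]1[CH2:6][CH:7]=[C:1](COC)[O:9]1` is a five-membered ring of N4, C6, C7, C1 and O9, with no formal charge on N4 or O9. In that ring, C1 has O9, C7 and the methoxymethyl group as its neighbours, and C7 has C1, C6 and its hydrogen. Barriers are heights above the separated molecules; barriers are told in electronic energy, at B3LYP-D3(BJ)/def2-SVP; a solvent model enters by single points alone, on the geometries optimised in the gas phase. For this step a barrier of 5.7 kcal/mol in the gas phase stands beside one of 8.9 kcal/mol in a conductor-like polarizable continuum model of acetonitrile: the change of medium shifts the barrier by +3.2 kcal/mol. With 473 steps of this class counted, a median shift of +3.8 kcal/mol is found, and a span of +2.3 kcal/mol to +5.1 kcal/mol for eight of ten; this step is one of the counted; it lies within that span. If a further step of this class is in question, the estimate of the barrier in the conductor-like model of acetonitrile is the value in the gas phase plus 3.8 kcal/mol, plus or minus 1.5 kcal/mol, the span's greatest distance from the median; no error of a continuum model is in that margin, only the spread of the shift. Taking this step as the case, 5.7 kcal/mol plus 3.8 kcal/mol is 9.5 kcal/mol, while the conductor-like model of acetonitrile gives 8.9 kcal/mol, so that 0.6 kcal/mol lies between the two, inside the margin; without the 3.8 kcal/mol of the rule the gap is 3.2 kcal/mol.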